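In `C[C:2]1=[C:5](c2c(F)c(F)c(F)c(F)c2F)[O:3][C:6](=[O:9])[C:10]1=[O:7]>>C[C:2]([C:5](c1c(F)c(F)c(F)c(F)c1F)=[O:3])=[C:10]=[O:7].[C-:6]#[O+:9]`, a methyl group sits on C2 and a pentafluorophenyl group on C5, and every free position of that aryl ring holds a fluorine atom. C5 also carries the ring oxygen O3, and a double bond joins C5 to C2. C6 and C10, the remaining ring carbons, bear no hydrogen and no carbon substituent outside the ring: O9 stands on C6 and O7 on C10, each by a double bond. As drawn, from left to right, this step is a loss of carbon monoxide from a furan-2,3-dione to an alpha-oxoketene.

What is the reactant? `C[C:2]1=[C:5](c2c(F)c(F)c(F)c(F)c2F)[O:3][C:6](=[O:9])[C:10]1=[O:7]` is a five-membered ring, closed by C2, C5, O3, C6 and C10. O3 links C5 to C6, so C6 is the carbonyl carbon of a ring ester. C10 is a ketone carbon between C6 and C2, so the two carbonyl groups stand on adjacent ring atoms.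

How many molecules take part? One molecule stands on the left and two on the right. Nothing joins from outside, and no bond forms between atoms that were apart in the reactant.

Which bonds break? Two, and both belong to C6: O3-C6 breaks and C6-C10 breaks. These are the two ring bonds of C6, so the ring opens and C6 departs with O9.

What is new in the products? O3-C5 rises to a double bond, so C5 in `C[C:2](=[C:10]=[O:7])[C:5](=[O:3])c1c(F)c(F)c(F)c(F)c1F` is a ketone carbon bearing the aryl group. C10-C2 rises to a double bond and C2-C5 drops to a single bond, so C10 is the central carbon of a ketene, doubly bonded to C2 and to O7, while C2 retains its methyl group. In `[C-:6]#[O+:9]`, C6-O9 rises to a triple bond, with a formal negative charge on C6 and a formal positive charge on O9.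

In this class one molecule passes through the saddle point; level, geometries and harmonic frequencies: B3LYP-D3(BJ)/def2-SVP; an ideal gas, 298.15 K, 1 atm; barriers count from the reactant at its lowest located minimum.

A Gibbs free energy of activation adds to the electronic barrier the changes in zero-point energy, thermal enthalpy and, times minus the temperature, entropy.

A correction of -4.1 kcal/mol leads from 31.4 kcal/mol in electronic energy to 27.3 kcal/mol in free energy.

One molecule keeps its translation and nearly all its rotation: the entropy term alone comes to -2.1 kcal/mol.

In the 313 reactions counted for this class the median correction is -4.0 kcal/mol, four in five from -4.5 kcal/mol to -3.2 kcal/mol; here it lies inside that range.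

What to try on a further reaction of the class: take off 4.0 kcal/mol, allow a margin of 0.8 kcal/mol; at least four cases in five stayed inside that.

Here: 27.4 kcal/mol with the median correction, 27.3 kcal/mol by the calculation: 0.1 kcal/mol apart, inside the margin.

How often such an estimate holds was counted on some computed cases of the class; for further cases it may hold less often.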